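`COC(=O)O[C:1]1=[C:4](C)[CH2:6][S:5](=O)(=O)[CH2:2]1>>COC(=O)O[C:1]([C:4](C)=[CH2:6])=[CH2:2].O=[S:5]=O`

`COC(=O)[C:1]1=[C:4](C)[CH2:6][S:5](=O)(=O)[CH2:2]1>>COC(=O)[C:1]([C:4](C)=[CH2:6])=[CH2:2].O=[S:5]=O`

As drawn, from left to right, either reaction is a cheletropic loss of sulfur dioxide from a 3-sulfolene to a diene.

The methoxycarbonyloxy member and the methoxycarbonyl member start from the same kind of ring: five-membered, with one sulfur atom and four carbon atoms. In both, S5 carries two oxygens and stands between the methylene carbons C2 and C6; C1 and C4 are joined by the ring double bond, and C4 bears a methyl group. The bonds C6-S5 and C2-S5 break in both reactions, and S5 departs with its two oxygens as sulfur dioxide. No bond forms between atoms that were unbonded. Within the remaining carbon chain, C6-C4 rises to a double bond, C1-C2 rises to a double bond, and C4-C1 drops to a single bond. The other product is a diene with methylene ends at C2 and C6 and the methyl group on C4. The one group that is changed stands on C1. In the methoxycarbonyloxy member, an oxygen links C1 to a carbonyl carbon bearing a methoxy group; in the methoxycarbonyl member, C1 is bonded directly to the carbonyl carbon of an ester group. C1 keeps all its neighbours: it is bonded to C2, one of the two carbons that lose their bond to S5, and to C4, which is bonded to the other, C6.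

All barriers here come from one level, B3LYP-D3(BJ)/def2-SVP, in the gas phase; both kinds of energy are computed on one set of geometries, optimised at B3LYP-D3(BJ)/def2-SVP, with the harmonic frequencies from there; a gap is called only where it is larger than 1.0 kcal/mol; the two barriers have the same kind of zero: the reactant at its lowest located minimum; for the free energies every molecule counts as an ideal gas at 1 atm and 298.15 K. In electronic energy one finds a barrier of 21.3 kcal/mol for the methoxycarbonyloxy member and of 22.4 kcal/mol for the methoxycarbonyl member; the methoxycarbonyloxy member's is the lower by 1.1 kcal/mol. In free energy the calculation gives 17.8 kcal/mol for the methoxycarbonyloxy member and 19.6 kcal/mol for the methoxycarbonyl member; between the two lies a gap of 1.8 kcal/mol, the methoxycarbonyloxy member being the lower. The methoxycarbonyloxy member's barrier moves by -3.5 kcal/mol from electronic energy to free energy, the methoxycarbonyl member's by -2.8 kcal/mol; the gap, the methoxycarbonyl member's barrier less the methoxycarbonyloxy member's, goes from +1.1 kcal/mol to +1.8 kcal/mol: a move of 0.7 kcal/mol. Taking the counted pairs of the class together, 438 pairs of 294 reactions, barriers move by 2.5 kcal/mol in the median, gaps by 0.5 kcal/mol, each taken without its sign; in eight of ten pairs the gap moves by 1.2 kcal/mol at most; taken over the 266 pairs whose gap is called in electronic energy: the same order in free energy in 220, the other order in none, too close to call in 46; this pair is among those counted. As for a further pair of this class, carry the gap over from electronic energy to free energy unchanged and allow 1.2 kcal/mol, which covers eight cases of ten; a single barrier is another matter: its median move, 2.5 kcal/mol, is at least twice the gap's, 0.5 kcal/mol; what is counted is what the change of the kind of energy does to a pair's gap, not the error of the harmonic treatment. Here the gap moves by 0.7 kcal/mol, which is within the allowance of 1.2 kcal/mol; the methoxycarbonyloxy member has the lower barrier in electronic energy and in free energy alike: the order holds.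

How often such an estimate holds was counted on some computed cases of the class; for further cases it may hold less often.

Outside that comparison, on the same geometries, the more reliable ωB97M-V/def2-TZVP gives electronic barriers of 35.5 kcal/mol for the methoxycarbonyloxy member and 36.1 kcal/mol for the methoxycarbonyl member.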